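`CC(O)(O)[CH:4](C)[N+:8]#[C-:3]`

Student: If I quote a barrier for this isocyanide turning into a nitrile, how much does the number depend on the level I name?

Tutor: Start with the bonds, C4-C3 and C4-N8. In the reactant `CC(O)(O)[CH:4](C)[N+:8]#[C-:3]` the carbon C4 carries a methyl group, a carbon bearing a methyl group and two hydroxyl groups, and the isocyano group, which is attached through its nitrogen, N8. The end atom C3 carries the formal negative charge, N8 the positive one. In the product `CC(O)(O)[CH:4](C)[C:3]#[N:8]` the same two atoms are still triply bonded to each other, but the group is now held through carbon and the formal charges are gone. So C4-N8 breaks and C4-C3 forms, within one molecule, and every other bond is drawn the same on both sides.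

That is the step. Now to the energies, and here a convention has to be fixed: barriers are counted from the minimum at the reactant end of the path; unless something else is named they are given in electronic energy, in the gas phase, at B3LYP-D3(BJ)/def2-SVP. The saddle point and the two minima beside it were optimised there, and each of the other levels is a single point on those same structures.

Two questions are then open. What does leaving out the dispersion correction, with the basis set kept, do to the barrier? And what does the change to the other functional with the other basis set do?

Take them in that order. For this saddle point, going from B3LYP-D3(BJ)/def2-SVP to B3LYP/def2-SVP//B3LYP-D3(BJ)/def2-SVP, in electronic energy in the gas phase, moves the barrier, counted from the minimum at the reactant end of the path, by 0.2 kcal/mol, which counts as about the same. For the second change, going from B3LYP-D3(BJ)/def2-SVP to M06-2X/def2-TZVP//B3LYP-D3(BJ)/def2-SVP, in electronic energy in the gas phase, lowers the barrier, counted from the minimum at the reactant end of the path, by 2.3 kcal/mol.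

With the shifts in hand, how high is the barrier itself at each level? Here the answer comes in the same order of levels: on the geometries optimised at B3LYP-D3(BJ)/def2-SVP, the saddle point's and those of the minima on both sides, the barrier in electronic energy above the minimum at the reactant end of the path in the gas phase comes to 42.9 kcal/mol at B3LYP-D3(BJ)/def2-SVP, 43.1 kcal/mol at B3LYP/def2-SVP and 40.5 kcal/mol at M06-2X/def2-TZVP.

The last thing to ask is where the nitrile lies relative to the isocyanide. At the geometry's own level the calculation finds a reaction energy of -18.5 kcal/mol in electronic energy between the minima at the two ends of the path at B3LYP-D3(BJ)/def2-SVP in the gas phase. The single points with the dispersion term left out yield a reaction energy of -18.8 kcal/mol in electronic energy between the minima at the two ends of the path at B3LYP/def2-SVP//B3LYP-D3(BJ)/def2-SVP in the gas phase. The third level has a reaction energy of -18.6 kcal/mol in electronic energy between the minima at the two ends of the path at M06-2X/def2-TZVP//B3LYP-D3(BJ)/def2-SVP in the gas phase.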